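Start with the groups on and next to the reacting atoms, as drawn in `N#CC[N:3]=[N+:1]=[N-:6].C[C:2](C1CC1)=[CH2:8]>>C[C@:2]1(C2CC2)[N:3](CC#N)[N:1]=[N:6][CH2:8]1`. The step drawn here, read from left to right, is a 1,3-dipolar cycloaddition of an azide to an alkene. On the left, `N#CC[N:3]=[N+:1]=[N-:6]` holds a chain of three nitrogens, N3, N1 and N6, with a positive formal charge on N1 and a negative one on N6. N3 carries a cyanomethyl group, a methylene bearing the cyano group. The other molecule on the left, `C[C:2](C1CC1)=[CH2:8]`, has its double bond between C2 and C8. C2 carries a methyl group and a cyclopropyl ring, and C8 is a methylene end with two hydrogens. On the right, `C[C@:2]1(C2CC2)[N:3](CC#N)[N:1]=[N:6][CH2:8]1` is one neutral molecule with a five-membered ring of C2, N3, N1, N6 and C8. Two bonds are new: N3-C2 and N6-C8. N3-N1 drops to a single bond, and C2-C8 drops to a single bond. The ring's one double bond stands between N1 and N6. N3 is now bonded to C2, N1 and the cyanomethyl group. C2 holds four different groups, methyl, cyclopropyl, N3 and C8, and is drawn as a stereocentre.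

By reaction energy is meant the difference between the separate, relaxed molecules of the two sides; the energies are electronic, in the gas phase; the two levels differ in how the energy is computed, not in the structures: the geometries are those of B3LYP-D3(BJ)/def2-SVP. For this step the calculation gives a reaction energy of -30.2 kcal/mol at M06-2X/def2-TZVP and of -33.3 kcal/mol at ωB97M-V/def2-TZVP, a shift of -3.1 kcal/mol. For this class (636 counted steps), the median shift is -3.4 kcal/mol, with eight of ten between -4.0 kcal/mol and -2.8 kcal/mol; among those counted, this step lies inside that span. As to a further step of the class, take 3.4 kcal/mol off the value at M06-2X/def2-TZVP, and the result estimates that step's reaction energy at ωB97M-V/def2-TZVP, with a margin of 0.6 kcal/mol (how far that span reaches from its median); the margin is on the shift between the two levels alone, not on how accurate either level is. On this step: -30.2 kcal/mol less 3.4 kcal/mol gives -33.6 kcal/mol, where ωB97M-V/def2-TZVP gives -33.3 kcal/mol; the two values lie 0.3 kcal/mol apart, inside the margin.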